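`Clc1ccccc1[C:7]([CH:4]=[C:1]=[O:2])=[O:5].[CH2:9]=[O:10]`

An ortho-chlorophenyl group sits on C7, the ketone carbon of the alpha-oxoketene, in the reaction as drawn: `Clc1ccccc1[C:7]([CH:4]=[C:1]=[O:2])=[O:5].[CH2:9]=[O:10]>>Clc1ccccc1[C:7]1=[CH:4][C:1](=[O:2])[O:10][CH2:9][O:5]1`. As drawn, from left to right, this step is a [4+2] cycloaddition of an alpha-oxoketene with a carbonyl compound to a 1,3-dioxin-4-one. The left side holds two molecules. In the alpha-oxoketene, the ketone carbonyl joins C7 to O5, and C4, which bears one hydrogen, links C7 to the ketene carbon C1. C1 bears no hydrogen and has two cumulated double bonds, one of them to C4. The chlorine of the aryl group stands on the ring carbon next to the one attached to C7. The second molecule is formaldehyde, whose carbon C9 bears two hydrogens and is doubly bonded to O10. The right side holds one molecule. Two bonds are new there: O5-C9 forms between the ketone oxygen and the formaldehyde carbon, and C1-O10 forms between the ketene carbon and the formaldehyde oxygen. No bond breaks outright, but three double bonds are gone: O5-C7, C4-C1 and C9-O10 each drop to a single bond. C7-C4 rises to a double bond. O5, C7, C4 and C1 supply four atoms of the new ring, and C9 and O10 supply the other two. The product contains a six-membered ring with two oxygen atoms in it, separated by a methylene carbon. Geometries, harmonic frequencies and energies are all computed at B3LYP-D3(BJ)/def2-SVP in the gas phase; for both reaction energies the reactant side's energy is taken off the product side's: a difference between the separate, relaxed molecules of the two sides; the class is one in which two molecules become one; free energies are for ideal gases at 298.15 K, each species at 1 atm. This step's reaction energy: -36.4 kcal/mol in electronic energy, -17.2 kcal/mol in free energy; the correction is +19.2 kcal/mol. Two molecules end as one, so free motion has turned into vibration: the entropy term alone comes to +14.5 kcal/mol; the rest of the correction, +4.7 kcal/mol, is zero-point energy and thermal enthalpy. Over 22,021 computed steps of every class in which two molecules become one (up to 28 non-hydrogen atoms), the correction has a median of +18.1 kcal/mol, and four in five lie between +16.1 kcal/mol and +19.7 kcal/mol; a step of an unknown class can go by this: add 18.1 kcal/mol to its electronic reaction energy, give or take 2.0 kcal/mol. The margin is too narrow for some kinds of joining, though, whose correction is only about 15 kcal/mol. The 473 steps counted for this class have their median correction at +19.7 kcal/mol, and four in five of the corrections lie between +18.8 kcal/mol and +20.5 kcal/mol; the step told here stands inside that range. The finer rule puts the reaction energy in free energy of a further step of the class at its electronic reaction energy plus 19.7 kcal/mol, margin 0.9 kcal/mol, as far as that range reaches from the median; it is the correction's spread that the margin measures: how accurate the reaction energy is at this level is another matter. The coarser rule, worked on this step, gives -18.3 kcal/mol where the calculation has -17.2 kcal/mol: 1.1 kcal/mol apart, inside the coarser rule's margin of 2.0 kcal/mol. The class's rule on this step: -36.4 kcal/mol plus 19.7 kcal/mol gives -16.7 kcal/mol, 0.5 kcal/mol from the computed -17.2 kcal/mol, inside the class's margin of 0.9 kcal/mol; here the class's rule comes nearer.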